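In the reaction `C/[N:9]=[CH:1]/[CH:4]=[CH:8]\[O:6][C:5](=O)c1cccc([N+](=O)[O-])c1>>C[N:9](/[CH:1]=[CH:4]\[CH:8]=[O:6])[C:5](=O)c1cccc([N+](=O)[O-])c1`, a methyl group sits on N9, and C1, its neighbour across the imine double bond, bears one hydrogen. O6, at the other end of the conjugated chain, is joined to C8 and to C5, the carbonyl carbon of an ester whose other substituent is a benzene ring with a nitro group meta to C5. The reactant is an imine and an enol ester of a nitrobenzoic acid in one molecule. N9, C1, C4, C8 and O6 make up an unbranched chain, and C1, C4 and C8 each carry one hydrogen.

In the reaction, C5 passes from one end of this chain to the other. N9-C5 forms as a new bond to the imine nitrogen, and O6-C5 breaks, which detaches O6 from the ester carbonyl carbon. Within the chain, N9-C1 drops to a single bond, C1-C4 rises to a double bond, C4-C8 drops to a single bond, and C8-O6 rises to a double bond. The product is an amide and an aldehyde in one molecule: N9 now bears the methyl group, C1 and C5, making C5 the carbonyl carbon of a tertiary amide, and O6 is the carbonyl oxygen of an aldehyde at C8.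

A card (a summary in numbers, counted over reactions of one class) of this reaction's class rests on 36 reactions that we have computed ourselves; each is, as drawn, a 1,5-shift of an acyl group from oxygen to nitrogen; all of them start from a 3-(methylimino)prop-1-enyl carboxylate, carbonate, carbamate or thiocarbonate, a 3-(methylimino)prop-1-enyl acetate with a group at position 2, a 3-iminoprop-1-enyl acetate with a carbon group other than methyl on nitrogen, or a 3-(methylimino)prop-1-enyl carboxylate with methyl at position 1 (the carbon that bears oxygen) and a carbon group at position 3 (the imine carbon). The level is ωB97M-V/def2-TZVP//B3LYP-D3(BJ)/def2-SVP in the gas phase, the energies are electronic, and a barrier counts from the minimum at the reactant end of the path. 10.2 kcal/mol is the card's median barrier, and 7.3 kcal/mol to 15.5 kcal/mol holds eight of ten of its barriers. How far the median of the others carries as an estimate, the members show: left out in turn and given it, they are missed by 2.1 kcal/mol on the mean; for 58% of them it lies within two kcal/mol. The estimate for this reaction is 10.3 kcal/mol: the median of the members beside it. The barrier that the calculation finds for this reaction is 9.1 kcal/mol. Of the card's barriers eight in ten fill a range, and this one lies inside it. Estimate and calculation lie 1.2 kcal/mol apart, the estimate too high; on the mean the card errs by 2.1 kcal/mol, so this miss is the smaller. At the saddle point, N9-C5 spans 1.83 Å to 1.88 Å over the card's middle eight tenths, is estimated at 1.84 Å and calculated at 1.84 Å; O6-C5 spans 1.50 Å to 1.60 Å over the card's middle eight tenths, is estimated at 1.55 Å and calculated at 1.52 Å.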